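Question: how do `[H]/[N:3]=[CH:1]\C` and `C/[CH:7]=[CH:5]\N` close to the four-membered ring of `CC1NC(N)C1C`, and where along the path does the energy peak?

Start with the drawn structures. In the imine, C1 carries a methyl group and a hydrogen, and N3 carries a hydrogen. In the other partner, C5 carries the amino group and C7 carries a methyl group. The labelled reaction is `[H]/[N:3]=[CH:1]\C.C/[CH:7]=[CH:5]\N>>C[CH:1]1[NH:3][CH:5](N)[CH:7]1C`. Two bonds form: C1-C7 is a new bond between the two methyl-bearing carbons, and N3-C5 is a new bond from the imine nitrogen to the carbon that bears the amino group. C1-N3 drops to a single bond, and C5-C7 drops to a single bond. The reacting atoms form a ring of four atoms at the transition state.

From the structures alone a forecaster worked out what to expect. The forecaster reasoned that the amino group on C5 pushes electron density onto C7. It reasoned that the imine is polarised with C1 poor in electrons and N3 rich in them. C7 was therefore expected to attack C1, and N3 was expected to close onto C5 only once charge separation had developed. The forecaster argued that a direct four-centre closure of two double bonds is electronically disfavoured, so the path should run in two stages through a single saddle. The forecaster thought that separated charge finds poor support without a surrounding medium, and it thought that the small ring of the product would add to the cost of the climb. With one bond expected to be advanced and the other not, the forecaster judged that the transition state would be central.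

Now the calculation. On conventions, what follows is electronic energy at B3LYP-D3(BJ)/def2-SVP in the gas phase wherever nothing else is named, with each barrier counted from the complex of the two partners. For the bonds, the bond orders are of Wiberg's kind, in the IAO basis and the charges are IAO charges.

Look at the two contacts between the partners near the reactant end of the path: at 5% of the stretch of the path in which the bonds change the electronic energy at B3LYP-D3(BJ)/def2-SVP in the gas phase is 30.6 kcal/mol above the complex of the two partners, with C1-C7 at 2.26 Å (bond order 0.10), N3-C5 at 2.51 Å (0.02).

How high is the top? The calculation gives a 57.8 kcal/mol barrier in electronic energy above the complex of the two partners at B3LYP-D3(BJ)/def2-SVP in the gas phase. On the same geometry the second method yields a 56.5 kcal/mol barrier in electronic energy above the complex of the two partners at ωB97M-V/def2-TZVP//B3LYP-D3(BJ)/def2-SVP in the gas phase. As for the height, the blind forecast of 28.0 kcal/mol for the barrier in electronic energy above the complex of the two partners at B3LYP-D3(BJ)/def2-SVP in the gas phase lies 29.8 kcal/mol under the calculated value.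

Where does the top lie? The transition state lies at 39% of the stretch of the path in which the bonds change. The blind forecast that the transition state would be central does not hold: judged by how far the bond changes have come, the transition state is early.

Next, look at the same two contacts on the product side of the saddle: at 75% of the stretch of the path in which the bonds change the electronic energy at B3LYP-D3(BJ)/def2-SVP in the gas phase is 26.6 kcal/mol above the complex of the two partners, with C1-C7 at 1.60 Å (bond order 0.95), N3-C5 at 2.01 Å (0.72).

Do the bonds change in separate phases? On the course of the path, the blind forecast that the path would run in two stages does not hold: along the path the bonds change in one stage.

What remains is the sequence of the two new bonds. C1-C7 is half changed at 38% of the stretch of the path in which the bonds change, and N3-C5 is half changed at 50% of that stretch. Regarding the sequence: the blind forecast that C1-C7 would change before N3-C5 along the path has the numbers leaning in its favour: they put C1-C7 ahead, though not by enough on every measure for a firm call.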